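Read off the drawing `c1cc[c:4]2[c:3](c1)[C@@H:8](c1ccncc1)[CH2:5]2>>c1cc[c:4](=[CH2:5])/[c:3](=[CH:8]/c2ccncc2)c1`: C8 bears one hydrogen and a pyridine ring, joined through the ring carbon opposite the nitrogen, and its neighbour C5 is a methylene with two hydrogens. C3 and C4 are the two fusion carbons shared by a benzene ring and a four-membered ring. That four-membered ring runs C3, C4, C5, C8, with C8 bonded to C3 and C5 bonded to C4. C3 and C4 bear no hydrogen, and each has one further neighbour in the benzene ring, a carbon bearing hydrogen. The reactant is a benzocyclobutene with the pyridine ring as its one substituent, and C8 is a stereocentre as drawn.

As drawn, from left to right, this step is an electrocyclic ring opening of a cyclobutene.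

C5-C8 breaks. It is the one bond of the four-membered ring that joins two saturated carbons, and the ring opens between the methylene carbon and the carbon bearing the pyridine ring. C5-C4 rises to a double bond, C3-C8 rises to a double bond, and C3-C4 drops to a single bond. All three of these pairs are already bonded in the reactant, so the list holds one break and no new connection between atoms.

The product is an ortho-quinodimethane. Its four reacting carbons form the open chain C5, C4, C3, C8, with a double bond at each end. C5 is now a terminal methylene, and C8 is a doubly bonded carbon bearing its hydrogen and the pyridine ring, with its stereocentre gone and the geometry of the new double bond fixed by the drawing. The six-membered carbon ring now carries two exocyclic double bonds and two double bonds within the ring. The pyridine ring is drawn identically on both sides, attached to C8 throughout.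

Both barriers count from the reactant at its lowest located minimum, at B3LYP-D3(BJ)/def2-SVP, with geometries and harmonic frequencies of that level, as an ideal gas at 298.15 K and 1 atm; in this class one molecule passes through the saddle point. Added here are the changes in zero-point energy and thermal enthalpy and the entropy term, which is minus the temperature times the change in entropy. This reaction's barrier: 33.3 kcal/mol in electronic energy, 31.6 kcal/mol in free energy; the correction is -1.7 kcal/mol. 208 reactions of the class are counted: their median correction is -1.8 kcal/mol, and four of five run from -2.5 kcal/mol to -1.3 kcal/mol; here it lies inside that range. Among these reactions a correction of -1.8 kcal/mol brought the electronic barrier to the one in free energy, within a margin of 0.7 kcal/mol, in at least four cases in five. Here: 31.5 kcal/mol with the median correction, 31.6 kcal/mol by the calculation: 0.1 kcal/mol apart, inside the margin.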